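At the reactant end of the path one neutral molecule is present, and no bond has started to change. The reaction as drawn, with its reacting atoms labelled, is `CC(C)(C)[CH2:5][CH2:1][O:3][CH:9]=[O:2]>>CC(C)(C)[CH:5]=[CH2:1].[O:3]=[CH:9][OH:2]`. The step drawn here, read from left to right, is an ester pyrolysis (syn elimination of an acid from a carboxylic or carbonic ester). The ester on the left, `CC(C)(C)[CH2:5][CH2:1][O:3][CH:9]=[O:2]`, is a formate. C9 is its formyl carbon, with one hydrogen, a double bond to O2 and a single bond to O3. O3 is the ester oxygen and links C9 to the methylene carbon C1. C1 carries two hydrogens and is bonded to C5, another methylene carbon. C5 carries H5, one further hydrogen and a tert-butyl group, whose central carbon holds three methyl groups. The tert-butyl group thus stands directly on a reacting atom, C5, and C1 next to it bears hydrogens alone beside its bonds to C5 and O3. C9 has no carbon substituent. On the right stand two molecules, the alkene `[CH2:1]=[CH:5]C(C)(C)C` and formic acid `[O:3]=[CH:9][OH:2]`. Two bonds break in the step: H5-C5 and C1-O3. One bond forms: H5-O2. Thus H5 passes from the carbon C5 to the oxygen O2, and the chain is cut between C1 and O3. Three further bonds change their order. C5-C1 rises to a double bond, which gives the alkene with the tert-butyl group on C5 and a methylene end at C1. O3-C9 rises to a double bond and C9-O2 drops to a single bond, so the two oxygens exchange roles at C9. O3, the ester oxygen, ends as the carbonyl oxygen of the acid, and O2, the carbonyl oxygen, ends as its hydroxyl oxygen, bearing H5. The tert-butyl group and the further hydrogen on C5, the two hydrogens on C1 and the hydrogen on C9 are carried through unchanged. At the saddle point the six atoms H5, C5, C1, O3, C9 and O2 form the ring of the reacting atoms. How far a bond has come means the share that it has made of its change in Wiberg bond order between the path's two ends; energies are electronic, at B3LYP-D3(BJ)/def2-SVP, in the gas phase, counted from the minimum at the reactant end of the path. The step has a barrier of 47.9 kcal/mol and a reaction energy of +10.8 kcal/mol. At the saddle point H5-O2 measures 1.33 Å (bond order 0.35), H5-C5 measures 1.31 Å (bond order 0.47) and C1-O3 measures 2.04 Å (bond order 0.34). On the mean the three forming and breaking bonds have come 53% of their way at the saddle point; the 54 steps of its class computed alike show a median of 53%, eight of ten between 50% and 55%: this step lies inside that span. Of these steps the half with a reaction energy of +9.6 kcal/mol or under has its saddle points at a median of 52%, the other half at 54%: 2 points apart, the less uphill half the less far along, but step by step the tie is weak (a correlation of +0.35 between reaction energy and progress; under +0.50): in this class the two halves do not part clearly; this step is of the more uphill half. Three classes computed alike, in the order of their median reaction energies, each with that median and with the median of how far the bonds have come at its saddle points: a 1,3-dipolar cycloaddition of an azide to an alkyne, 145 steps: -66.6 kcal/mol, 22%; a [2+2] cycloaddition of two ketenes to a cyclobutane-1,3-dione, 68 steps: -27.8 kcal/mol, 39%; this step's class, 54 steps: +9.6 kcal/mol, 53%. A next step of this step's class has 3 points to allow for around the class's median: eight of ten or more of its steps keep within that.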